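`C[Si](C)(C)[C@H:7]1[CH:3]=[CH:4][O:6]1>>C[Si](C)(C)/[CH:7]=[CH:3]/[CH:4]=[O:6]`

`C[C@@H:7]1[CH:3]=[CH:4][O:6]1>>C/[CH:7]=[CH:3]/[CH:4]=[O:6]`

Read from left to right, both reactions drawn here are of one class: each is a four-electron ring opening of a 2H-oxete.

A single group separates the two structures: the trimethylsilyl member has a trimethylsilyl group on C7, bonded through its silicon atom, where the methyl member has a methyl group. Each reactant is a four-membered ring of one oxygen and three carbons, with one carbon-carbon double bond in the ring. Within that ring, O6 is bonded to C4 and C7, and C3 is bonded to C4 and C7; C7 also carries one hydrogen and the varied group. In both reactions one bond breaks, O6-C7, and none forms. C4-C3 drops to a single bond, while O6-C4 and C3-C7 each rise to a double bond. The varied group sits directly on a reacting atom, at one end of the breaking bond. Each product is an open-chain aldehyde: O6 is the carbonyl oxygen on C4, and C7, at the other end of the chain, keeps the varied group.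

A barrier means, for both members, the height above the reactant at its lowest located minimum; each structure is the one optimised at B3LYP-D3(BJ)/def2-SVP, whatever the level of its energy; the numbers compared are electronic energies in the gas phase; at 1.0 kcal/mol or less a gap counts as too close to call.

The trimethylsilyl member comes to a barrier of 25.5 kcal/mol at B3LYP/def2-SVP, the methyl member to one of 23.3 kcal/mol, a gap of 2.2 kcal/mol with the methyl member as the lower.

For the trimethylsilyl member the barrier at B3LYP-D3(BJ)/def2-SVP is 25.4 kcal/mol, for the methyl member it is 23.0 kcal/mol; the methyl member's is the lower by 2.4 kcal/mol.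

Between B3LYP/def2-SVP and B3LYP-D3(BJ)/def2-SVP the two barriers move by -0.1 kcal/mol (the trimethylsilyl member) and -0.3 kcal/mol (the methyl member); the gap, the methyl member's barrier less the trimethylsilyl member's, goes from -2.2 kcal/mol to -2.4 kcal/mol: a move of 0.2 kcal/mol.

With 368 pairs of 264 reactions of this class counted, the median size of a barrier's move is 0.5 kcal/mol, that of a gap's move 0.2 kcal/mol; 0.4 kcal/mol or less holds for eight of ten gaps; the order that is called at B3LYP/def2-SVP, in 294 pairs, stands at B3LYP-D3(BJ)/def2-SVP in 290, is turned round in none and is too close to call in 4; this pair is one of those counted.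

When a further pair of the class is taken up, the estimate of the gap at B3LYP-D3(BJ)/def2-SVP is the gap at B3LYP/def2-SVP, to within 0.4 kcal/mol in eight cases of ten; against a gap's 0.2 kcal/mol, a barrier's own median move is 0.5 kcal/mol: twice as much or more; what is counted is how the change of level carries through a pair, not the error of either level.

This pair's gap moves by 0.2 kcal/mol, within the 0.4 kcal/mol that eight of ten keep; the methyl member has the lower barrier at B3LYP/def2-SVP and at B3LYP-D3(BJ)/def2-SVP alike: the order holds.

How often such an estimate holds was counted on some computed cases of the class; for further cases it may hold less often.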